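Let us put both on the board: `C[C@@H:9]([C:2](=O)O)/[C:6](N)=[CH:11]/N>>C/[CH:9]=[C:6](/N)[C@@H:11](N)[C:2](=O)O` on the left, `C[N:7]=[O:3].O[C:4](O)=[O:10]>>C[N:7]1[O:3][C:4](O)(O)[O:10]1` on the right. Of the carboxyl shift inside one open-chain amino acid and the ring closure between nitrosomethane and carbonic acid, which has the higher barrier in electronic energy, which in free energy, and what happens to the gap between the two on the way?

We start on the left, with the first reaction. The reactant `C[C@@H:9]([C:2](=O)O)/[C:6](N)=[CH:11]/N` is a single open chain. C9 is a stereocentre with four different neighbours: a methyl group, a hydrogen, the carboxyl carbon C2 and the alkene carbon C6. C2 carries its carbonyl oxygen and its hydroxyl group, and we leave those two oxygens alone throughout. C6 bears an amino group and is doubly bonded to C11, and C11 bears a hydrogen and a second amino group. What we have, then, is a carboxylic acid with a diamino alkene next door to its alpha carbon.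

Now we follow the labels into the product `C/[CH:9]=[C:6](/N)[C@@H:11](N)[C:2](=O)O`. C2-C11 forms and C9-C2 breaks: the whole carboxyl group leaves one end of the three-carbon run C9, C6, C11 and lands on the other end. C9-C6 rises to a double bond, and C6-C11 drops to a single bond. The double bond has moved over by one position, in the opposite sense to the carboxyl group. At the end C11 is the stereocentre, holding a hydrogen, an amino group, C6 and C2, while C9 is an alkene carbon with its methyl group and its hydrogen. C6 keeps its amino group from start to finish. The reacting atoms C2, C9, C6 and C11 form a ring of four at the transition state, and all four are carbons. The product itself is again an open chain, an isomer of the reactant.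

On the right, the second reaction has two partners. `C[N:7]=[O:3]` is nitrosomethane: N7 bears a methyl group and is doubly bonded to O3. `O[C:4](O)=[O:10]` is carbonic acid: C4 bears two hydroxyl groups and is doubly bonded to O10. The two double bonds pair up crosswise: N7-O10 forms and O3-C4 forms. N7-O3 drops to a single bond, and C4-O10 drops to a single bond. The product `C[N:7]1[O:3][C:4](O)(O)[O:10]1` is a four-membered ring that runs N7, O3, C4, O10 and back to N7. It holds one nitrogen, one carbon and two oxygens. N7 keeps its methyl group and now has an oxygen on either side; C4 keeps both hydroxyl groups and now carries four oxygens, all by single bonds. Here too the reacting atoms form a ring of four at the transition state.

We step back and compare the drawings. In each, four labelled atoms take part and four bonds between them change, and in each those atoms close a ring of four at the transition state. The differences are plain on the board too. The ring of the carboxyl shift is all carbon, while that of the addition has a single carbon among three heteroatoms. The shift trades one sigma bond for another and moves a double bond along; the addition spends two double bonds and gets two new single bonds. The shift leaves an open chain open, the addition leaves a ring that was absent at the start. The shift carries a stereocentre from one carbon to another; the addition has none to carry. And the functional groups share nothing beyond a carbonyl carbon with hydroxyl on it.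

Counting what goes in and which atoms carry labels, the second reaction starts from two molecules, the first reaction from one; in neither is a hydrogen among the atoms whose bonds form or break. The level is ωB97M-V/def2-TZVP on geometries from B3LYP-D3(BJ)/def2-SVP in the gas phase throughout; the first reaction's barriers are counted from the minimum at the reactant end of the path, the second's from the separated molecules. Zero-point and thermal terms come from a frequency calculation at B3LYP-D3(BJ)/def2-SVP, at 298.15 K. From electronic energy to free energy, the first reaction's barrier in kcal/mol reads 54.5 (electronic energy), 52.7 (zero-point energy added), 52.1 (enthalpy), 54.7 (free energy, harmonic, 1 atm), 53.8 (free energy, low modes after Grimme, 1 M). The second reaction's barrier in kcal/mol: electronic energy 55.6; with zero-point energy 56.4; enthalpy 55.5; free energy (harmonic, 1 atm) 68.4; free energy (low modes after Grimme, 1 M) 66.5. Moving the standard state from 1 atm to 1 M lowers the free-energy barrier by 1.9 kcal/mol at 298.15 K (RT ln 24.46) where two molecules become one saddle point, as in the second reaction, and leaves it as it is where one species goes in, as in the first reaction. Apart from the standard state, the last step moves the first reaction's barrier by -0.9 and the second's by 0.0 kcal/mol: the low modes' treatment after Grimme.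

Setting the carboxyl shift beside the ring closure, the calculation finds that in electronic energy the second reaction's barrier is the higher by 1.1 kcal/mol, in free energy (low modes after Grimme, 1 M) by 12.7 kcal/mol: the gap has grown by 11.6 kcal/mol. For the carboxyl group that walks from C9 to C11, the first reaction's step from enthalpy to free energy (harmonic, 1 atm), +2.6 kcal/mol, lies above the last tenth of the 2,894 reactions from one molecule, with no hydrogen among the atoms whose bonds form or break, whose changing bonds close a ring of four: median +0.8, first and last tenth -0.8 and +1.9 kcal/mol. With nitrosomethane and carbonic acid closing their ring, the second reaction's step from enthalpy to free energy (harmonic, 1 atm), +12.9 kcal/mol, lies between the first and the last tenth of the 346 reactions from two molecules, with no hydrogen among the atoms whose bonds form or break, whose changing bonds close a ring of four: median +13.6, first and last tenth +12.3 and +14.9 kcal/mol. Side by side on the board, from enthalpy to free energy (harmonic, 1 atm) the second reaction's barrier shifts by +12.9 and the first reaction's by +2.6 kcal/mol; 10.3 kcal/mol lies between the two steps, and the higher one is the second reaction's. One molecule is still one structure at its saddle point, and the first reaction's step from enthalpy to free energy (harmonic, 1 atm), +2.6 kcal/mol, by its parts: 0.0 from translation, +0.1 from rotation, +2.5 kcal/mol from vibrations. Two molecules are one structure at the saddle point where N7-O10 and O3-C4 form, and of the second reaction's step of +12.9 kcal/mol from enthalpy to free energy (harmonic, 1 atm), translation gives +10.6, rotation +4.9, the vibrations -2.6 kcal/mol. Reading the nitroso addition against the carboxyl shift, translation and rotation, the motion of whole molecules, move the second reaction's barrier by +15.5 and the first reaction's by +0.1 kcal/mol: in the second reaction the vibrations give back a part of what the lost motion costs. Among computed pairs of one molecule against two, as in 100 of 100 pairs of this kind, the reaction from two molecules has the higher step from enthalpy to free energy. Where two molecules must meet, the saddle point has less freedom of motion than the separate molecules; the entropy lost, times the temperature, adds to the free-energy barrier.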